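`COC(=O)[C:1]([C:3](C1OCCO1)=[CH2:2])=[N+:4]=[N-:8]`

What sits on and next to the reacting atoms? C1 carries the methyl ester group and is doubly bonded to N4, which is doubly bonded to the terminal nitrogen N8, so C1, N4 and N8 make up a diazo unit, drawn with a formal plus on N4 and a formal minus on N8. C3 stands next to C1, joined to it by a single bond. C3 carries a dioxolane ring, attached through the carbon between the two ring oxygens, and a double bond to the methylene end C2.

Which reaction is drawn? It is `COC(=O)[C:1]([C:3](C1OCCO1)=[CH2:2])=[N+:4]=[N-:8]>>COC(=O)[C:1]1=[C:3](C2OCCO2)[CH2:2][N:8]=[N:4]1`.

Which atoms join? The five atoms C2, C3, C1, N4 and N8 form an open chain in the reactant, and its two ends are C2 and N8. C2-N8 forms and closes that chain. The product holds a five-membered ring of three carbons and two adjacent nitrogens, and it bears no formal charges.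

What happens to the bonds inside the chain? C3-C1 rises to a double bond. C1-N4 and C2-C3 each drop to a single bond. C2 thereby becomes the ring's methylene group, with its two hydrogens still in place.

Where do the substituents end up? The ester group stays on C1 and the dioxolane ring stays on C3, so both stand on ring carbons of the product. Neither stands on an end of the new bond: C2 bears only hydrogens beside C3, and N8 bears nothing beside N4.

How high is the barrier to this closure?

Each number in a solvent rests on single points at the gas-phase geometries, in electronic energy at B3LYP-D3(BJ)/def2-SVP, and is set against the gas phase; the barrier is counted from the minimum at the reactant end of the path; up to 0.5 kcal/mol counts as about the same. For this ring closure the calculation finds a barrier of 29.0 kcal/mol in the gas phase.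

Acetonitrile lowers the barrier by 1.0 kcal/mol in the conductor-like model and lowers it by 1.8 kcal/mol in SMD. Toluene lowers the barrier by 0.6 kcal/mol in the conductor-like model and lowers it by 1.1 kcal/mol in SMD. Between the two solvents in the conductor-like model the barrier differs by 0.4 kcal/mol, which counts as about the same.

The charges are IAO charges. The labelled atoms are the diazo carbon C1, the methylene end C2, the alkene carbon C3 that bears the dioxolane ring, and the nitrogens N4 and N8, and at them C2-N8 forms, C3-C1 rises to a double bond, C1-N4 and C2-C3 each drop to a single bond and N4-N8 is drawn double on both sides. Signs aside, the labelled atoms bear 0.25 e less charge at the transition state than at the reactant end of the path. Of every 100 steps computed alike whose labelled atoms bear over 0.10 e less charge, signs aside, at the transition state, acetonitrile in the conductor-like model lowers the barrier in 31, leaves it about the same in 35 and raises it in 34: this step is one of the 31 with the lower barrier; in SMD acetonitrile lowers this step's barrier.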